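How does this cyclobutanone come apart, and what barrier does the step have?

Here is the step as drawn: `Cc1ccc([C@@H:3]2[CH2:4][C:9](=O)[CH2:2]2)cc1>>Cc1ccc([CH:3]=[CH2:2])cc1.O=[C:9]=[CH2:4]`. The step drawn here, read from left to right, is a [2+2] cycloreversion of a cyclobutanone to a ketene and an alkene.

Let us begin with what sits at each atom of the reactant. Its core is a four-membered ring of carbon atoms, linked C3 to C4, C4 to C9, C9 to C2 and C2 back to C3. C9 is the carbonyl carbon, and its oxygen stands outside the ring. On either side of C9 lies a methylene group: C2 and C4, each with two hydrogens. Both methylene groups are also bonded to C3, and as drawn they carry the same groups, which leaves only the labels to tell them apart. C3 is the one ring atom with a substituent on carbon: it bears one hydrogen and a benzene ring, and that benzene ring carries a methyl group at the para position.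

Now take the four ring bonds in two pairs. C3-C4 and C2-C9 share no atom, and these are the two bonds that break. The other pair, C4-C9 and C3-C2, also share no atom, and each of these rises to a double bond. The carbon-oxygen double bond, the benzene ring and its methyl group appear unchanged on both sides of the arrow.

Two molecules result, and the four-membered ring is gone. In the ketene `[CH2:4]=[C:9]=O`, C4 keeps its two hydrogens and is now doubly bonded to C9, which bears the oxygen as well. In the alkene `[CH2:2]=[CH:3]c1ccc(C)cc1`, C2 is a terminal methylene doubly bonded to C3, which still bears its hydrogen and the benzene ring.

In this class one molecule passes through the saddle point; level, geometries and harmonic frequencies: B3LYP-D3(BJ)/def2-SVP; an ideal gas, 298.15 K, 1 atm; barriers count from the reactant at its lowest located minimum. A Gibbs free energy of activation adds to the electronic barrier the changes in zero-point energy, thermal enthalpy and, times minus the temperature, entropy. In electronic energy 38.8 kcal/mol, in free energy 37.5 kcal/mol: this reaction's correction comes to -1.3 kcal/mol. Four in five of 44 counted reactions of the class show a correction from -2.7 kcal/mol to -1.4 kcal/mol, median -1.9 kcal/mol; here it lies over that range. For a further reaction of the class: its electronic barrier less 1.9 kcal/mol, margin 0.8 kcal/mol: enough in at least four of five counted reactions. For this reaction the median correction gives 36.9 kcal/mol, the computed barrier 37.5 kcal/mol: a gap of 0.6 kcal/mol, inside the margin; the margin is the longer of that range's two sides from the median, so a reaction beyond the end nearer the median can still lie inside it.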